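For the step `OC[c:9]1nc[cH:6][n:2][n:5]1.CCOC(=O)C[C:1]#[CH:8]>>CCOC(=O)C[c:1]1[cH:6]cn[c:9](CO)[cH:8]1.[N:2]#[N:5]`, what barrier does each of two kinds of calculation give, and what does that say for a next step of its class? In the triazine, a six-membered ring with three nitrogens, a hydroxymethyl group sits on C9, whose ring neighbours are N5 and the unlabelled ring nitrogen. C6 bears a hydrogen, and its ring neighbours are N2 and an unlabelled ring carbon; N2 and N5 are bonded to each other. In the alkyne, the triple bond joins C8, which bears a hydrogen, to C1, which bears a methylene group, and this methylene links C1 to the carbonyl carbon of an ethyl ester. The step drawn here, read from left to right, is a Diels-Alder reaction of a triazine or pyridazine with an alkyne in which dinitrogen leaves in the same kinetic step. From the saddle point the path followed at this level leads down to the aromatic ring and dinitrogen; at the bicyclic adduct's geometry, far below the saddle point, it crosses a nearly flat shelf, falling only a little, without stopping at a minimum: on this path cycloaddition and loss of dinitrogen are one step. The alkyne bridges the two ring carbons of the triazine that lie opposite each other: C9-C8 forms and C6-C1 forms. Two bonds break, C9-N5 and N2-C6, and these breaks release N2 and N5 as `[N:2]#[N:5]`, in which N5-N2 is a triple bond. C8-C1, a triple bond in `[CH:8]#[C:1]CC(=O)OCC`, is a bond of the new ring in `CCOC(=O)C[c:1]1[cH:6]cn[c:9](CO)[cH:8]1`. That new ring is a six-membered pyridine ring with one nitrogen, in which C9 bears the hydroxymethyl group, C1 bears the methylene group of the ester, and C6 and C8 each bear a hydrogen. Both barriers are electronic energies in the gas phase, counted from the separated molecules, on geometries from B3LYP-D3(BJ)/def2-SVP. +4.4 kcal/mol: by so much this step's barrier moves from B3LYP-D3(BJ)/def2-SVP, 15.0 kcal/mol, to B3LYP-D3(BJ)/def2-TZVP, 19.4 kcal/mol. Computed alike, 296 steps of its class show a median move of +3.5 kcal/mol; eight of ten are found in the span from +2.7 kcal/mol to +5.0 kcal/mol: this step lies inside that span. To estimate the barrier at B3LYP-D3(BJ)/def2-TZVP of a next step computed alike, take its barrier at B3LYP-D3(BJ)/def2-SVP, add the median of the class and keep 1.5 kcal/mol as allowance; eight of ten or more of the counted steps lay inside. By themselves this step's two barriers differ by 4.4 kcal/mol; after the median is added the sum, 18.5 kcal/mol, stands 0.9 kcal/mol away, within the allowance. The 296 steps counted include this step.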